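`C[S@@:7](=[N:5]S(=O)(=O)c1ccoc1)[C:6](C)(C)[CH3:3]`

As drawn, sulfur S7 carries a methyl group, the quaternary carbon C6, and N5 through a double bond. N5 in turn bears a sulfonyl group attached to a furan ring. C6 holds three methyl carbons, and one of them, C3, carries the hydrogen H3. The chain H3, C3, C6, S7, N5 thus links that hydrogen to the nitrogen through five atoms. The reaction as drawn is `C[S@@:7](=[N:5]S(=O)(=O)c1ccoc1)[C:6](C)(C)[CH3:3]>>C[S:7][NH:5]S(=O)(=O)c1ccoc1.C[C:6](C)=[CH2:3]`. As drawn, from left to right, this step is a syn elimination of a sulfilimine over five centres, the nitrogen taking the beta hydrogen, giving an alkene and a sulfenamide. Comparing the two sides, the H3-N5 bond forms, H3-C3 and C6-S7 break, N5-S7 drops to a single bond, and C3-C6 rises to a double bond.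

The saddle point of this step and the minima on both sides were optimised at B3LYP-D3(BJ)/def2-SVP, in the gas phase. How high does the saddle point stand above the reactant? How far does that figure differ when other levels are applied to the same geometries, and does the reaction energy keep its sign? The setting, unless another is named: electronic energy, B3LYP-D3(BJ)/def2-SVP, the gas phase, with a barrier measured from the reactant at its lowest located minimum. The optimised structures yield a 17.7 kcal/mol barrier above the reactant at its lowest located minimum, in electronic energy at B3LYP-D3(BJ)/def2-SVP in the gas phase. For the two sides, the calculation gives a -1.1 kcal/mol reaction energy between the separate, relaxed molecules of the two sides, in electronic energy at B3LYP-D3(BJ)/def2-SVP in the gas phase.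

Single points on these geometries come next, one level after another. Taking B3LYP/6-31G(d) to begin with, the saddle point stands at a 20.1 kcal/mol barrier above the reactant at its lowest located minimum, in electronic energy at B3LYP/6-31G(d)//B3LYP-D3(BJ)/def2-SVP in the gas phase. The two sides of the step are separated by a -8.6 kcal/mol reaction energy between the separate, relaxed molecules of the two sides, in electronic energy at B3LYP/6-31G(d)//B3LYP-D3(BJ)/def2-SVP in the gas phase. From B3LYP-D3(BJ)/def2-SVP to B3LYP/6-31G(d)//B3LYP-D3(BJ)/def2-SVP the barrier, counted from the reactant at its lowest located minimum, rises by 2.4 kcal/mol; both barriers are in electronic energy in the gas phase.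

The next level, PBE0-D3(BJ)/def2-SVP, keeps the basis set of the geometry's own level and yields a 20.8 kcal/mol barrier above the reactant at its lowest located minimum, in electronic energy at PBE0-D3(BJ)/def2-SVP//B3LYP-D3(BJ)/def2-SVP in the gas phase. For the two sides it yields a 3.3 kcal/mol reaction energy between the separate, relaxed molecules of the two sides, in electronic energy at PBE0-D3(BJ)/def2-SVP//B3LYP-D3(BJ)/def2-SVP in the gas phase. From B3LYP-D3(BJ)/def2-SVP to PBE0-D3(BJ)/def2-SVP//B3LYP-D3(BJ)/def2-SVP the barrier, counted from the reactant at its lowest located minimum, rises by 3.1 kcal/mol; both barriers are in electronic energy in the gas phase.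

The remaining two levels share one basis set. M06-2X/6-311+G(d,p) places the saddle point at a 25.5 kcal/mol barrier above the reactant at its lowest located minimum, in electronic energy at M06-2X/6-311+G(d,p)//B3LYP-D3(BJ)/def2-SVP in the gas phase, and the two sides are separated by a -1.5 kcal/mol reaction energy between the separate, relaxed molecules of the two sides, in electronic energy at M06-2X/6-311+G(d,p)//B3LYP-D3(BJ)/def2-SVP in the gas phase. From B3LYP-D3(BJ)/def2-SVP to M06-2X/6-311+G(d,p)//B3LYP-D3(BJ)/def2-SVP the barrier, counted from the reactant at its lowest located minimum, rises by 7.8 kcal/mol; both barriers are in electronic energy in the gas phase. Last comes ωB97X-D/6-311+G(d,p), with a 24.8 kcal/mol barrier above the reactant at its lowest located minimum, in electronic energy at ωB97X-D/6-311+G(d,p)//B3LYP-D3(BJ)/def2-SVP in the gas phase. Its figure for the two sides is a -2.4 kcal/mol reaction energy between the separate, relaxed molecules of the two sides, in electronic energy at ωB97X-D/6-311+G(d,p)//B3LYP-D3(BJ)/def2-SVP in the gas phase. From B3LYP-D3(BJ)/def2-SVP to ωB97X-D/6-311+G(d,p)//B3LYP-D3(BJ)/def2-SVP the barrier, counted from the reactant at its lowest located minimum, rises by 7.1 kcal/mol; both barriers are in electronic energy in the gas phase. Outside that comparison, ωB97M-V/def2-TZVP, which benchmarks usually find more accurate, gives this step a barrier of 31.0 kcal/mol and a reaction energy of +3.7 kcal/mol on the same geometries. In electronic energy the step is therefore uphill, not downhill.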